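The bonds to be made and broken stand in the reaction as drawn, `CS(=O)(=O)[C-:2]([N+:5](C)=[CH2:7])[C:3](C1OCCO1)=[O:8]>>CS(=O)(=O)[C:2]1=[C:3](C2OCCO2)[O:8][CH2:7][N:5]1C`. As drawn, from left to right, this step is a ring closure of an acyl azomethine ylide to a 4-oxazoline. The new bond is C7-O8, which joins the methylene carbon C7 to the carbonyl oxygen O8. In the same step N5-C7 drops to a single bond, C3-O8 drops to a single bond, and C2-C3 rises to a double bond. The drawing shows no bond lost outright. The reactant `[CH2:7]=[N+:5](C)[C-:2]([C:3](=[O:8])C1OCCO1)S(C)(=O)=O` carries two formal charges, a negative one on C2 and a positive one on N5. N5 is an iminium nitrogen, double-bonded to C7 and bearing a methyl group. C2 has three neighbours: N5, C3 and the sulfur of a methylsulfonyl group. C3 is the carbonyl carbon, and its third substituent is a dioxolane ring, attached through the ring carbon that stands between the two ring oxygens. The product `C[N:5]1[CH2:7][O:8][C:3](C2OCCO2)=[C:2]1S(C)(=O)=O` has no formal charge on any atom. Its five-membered ring runs through C2, C3, O8, C7 and N5, and it consists of three carbons, one nitrogen and one oxygen. One level serves throughout, B3LYP-D3(BJ)/def2-SVP, and the energies are electronic; a barrier is counted from the reactant at its lowest located minimum; the geometries are those optimised in the gas phase, and a solvent model enters by single-point energies on them. For this step the calculation gives a barrier of 4.6 kcal/mol in the gas phase and of 5.3 kcal/mol in a conductor-like polarizable continuum model of toluene: a change of +0.7 kcal/mol. Among the steps counted for the class, 55 in all, eight of ten shifts lie from +0.2 kcal/mol to +1.0 kcal/mol, around a median of +0.6 kcal/mol; this step is one of the counted; it lies within that span. As for a further step of this class, add 0.6 kcal/mol to its barrier in the gas phase to estimate the one in the conductor-like model of toluene, the margin being 0.4 kcal/mol, the span's greatest distance from the median; that margin is on the change of medium alone; more than half of the median shift is margin here (0.4 kcal/mol of 0.6 kcal/mol): the direction carries to a further step, the size much less so. Taking this step as the case, 4.6 kcal/mol plus 0.6 kcal/mol is 5.2 kcal/mol; the calculation in the conductor-like model of toluene gives 5.3 kcal/mol, a distance of 0.1 kcal/mol, inside the margin; without the 0.6 kcal/mol of the rule the gap is 0.7 kcal/mol.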